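`O=[N+]([O-])c1cccc([C:9]([C:6]2=[C:8]([CH3:4])CCC2)=[O:2])c1`

The carbonyl carbon C9 carries the oxygen O2 and a benzene ring with a nitro group. C9 is also bonded to C6, one end of the ring double bond C8-C6. The other end, C8, carries the methyl carbon C4, and H4 is one of its hydrogens. The ring that holds C6 and C8 has five members. The step as drawn is `O=[N+]([O-])c1cccc([C:9]([C:6]2=[C:8]([CH3:4])CCC2)=[O:2])c1>>O=[N+]([O-])c1cccc(/[C:9](=[C:6]2\CCC[C:8]2=[CH2:4])[OH:2])c1`. As drawn, from left to right, this step is a [1,5] sigmatropic shift of hydrogen from a methyl group, cis to the carbonyl group, to the oxygen of an enone or enal, giving a dienol. In the same step H4-C4 breaks and H4-O2 forms, while C8-C6 and C9-O2 each drop to a single bond and C4-C8 and C6-C9 each rise to a double bond.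

The forecaster reasoned that the hydrogen would move in one concerted suprafacial shift. It thought such a shift symmetry-allowed, with no antarafacial contortion needed. It expected a tight transition state, since the ring would have to bring the methyl hydrogen over the carbonyl oxygen. The nitro-bearing ring should make the oxygen a somewhat weaker acceptor of the hydrogen, and that should raise the barrier slightly. The forecaster argued that the product would trade a strong carbonyl double bond and a carbon-hydrogen bond for a weaker carbon-carbon double bond and an oxygen-hydrogen bond. It concluded that the dienol should lie clearly uphill despite its extended conjugation.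

The setting, unless another is named: electronic energy, ωB97M-V/def2-TZVP//B3LYP-D3(BJ)/def2-SVP, the gas phase, with a barrier measured from the reactant at its lowest located minimum. The step faces a barrier that comes to 31.9 kcal/mol above the reactant at its lowest located minimum, in electronic energy at ωB97M-V/def2-TZVP//B3LYP-D3(BJ)/def2-SVP in the gas phase. The blind forecast of 34.0 kcal/mol for the barrier in electronic energy above the reactant at its lowest located minimum at ωB97M-V/def2-TZVP//B3LYP-D3(BJ)/def2-SVP in the gas phase came out 2.1 kcal/mol too high.

The path itself offers a second starting point. The same saddle point then carries a barrier that comes to 30.7 kcal/mol above the minimum at the reactant end of the path, in electronic energy at ωB97M-V/def2-TZVP//B3LYP-D3(BJ)/def2-SVP in the gas phase.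

The level of theory is the next thing to vary, with the geometries kept. On the geometries optimised at B3LYP-D3(BJ)/def2-SVP, the saddle point's and those of the minima on both sides, the barrier in electronic energy above the reactant at its lowest located minimum in the gas phase comes to 28.3 kcal/mol at B3LYP-D3(BJ)/def2-SVP, 29.8 kcal/mol at B3LYP-D3(BJ)/def2-TZVP, 27.5 kcal/mol at PBE0-D3(BJ)/def2-TZVP, 30.9 kcal/mol at ωB97X-D/def2-SVP and 31.9 kcal/mol at ωB97M-V/def2-TZVP. A change of basis set alone comes first: in electronic energy in the gas phase, the change from B3LYP-D3(BJ)/def2-SVP to B3LYP-D3(BJ)/def2-TZVP//B3LYP-D3(BJ)/def2-SVP raises the barrier, counted from the reactant at its lowest located minimum, by 1.5 kcal/mol. A change of functional at the same basis set gives a second shift: in electronic energy in the gas phase, the change from B3LYP-D3(BJ)/def2-SVP to ωB97X-D/def2-SVP//B3LYP-D3(BJ)/def2-SVP raises the barrier, counted from the reactant at its lowest located minimum, by 2.6 kcal/mol. Changing both leads to the third case: in electronic energy in the gas phase, the change from B3LYP-D3(BJ)/def2-SVP to PBE0-D3(BJ)/def2-TZVP//B3LYP-D3(BJ)/def2-SVP moves the barrier, counted from the reactant at its lowest located minimum, by 0.8 kcal/mol: the two values count as about the same.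

There remains the product end of the step. The step has a 12.8 kcal/mol reaction energy between the reactant and the product, each at its lowest located minimum, in electronic energy at ωB97M-V/def2-TZVP//B3LYP-D3(BJ)/def2-SVP in the gas phase. The blind forecast of 13.0 kcal/mol for the reaction energy in electronic energy between the reactant and the product, each at its lowest located minimum at ωB97M-V/def2-TZVP//B3LYP-D3(BJ)/def2-SVP in the gas phase came out 0.2 kcal/mol too high, which counts as a hit. The path has an 11.7 kcal/mol reaction energy between the minima at the two ends of the path, in electronic energy at ωB97M-V/def2-TZVP//B3LYP-D3(BJ)/def2-SVP in the gas phase. The same path shows an 11.1 kcal/mol reaction energy between the minima at the two ends of the path, in electronic energy at B3LYP-D3(BJ)/def2-SVP in the gas phase.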